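Take the drawing as it stands: `COc1ncc(C(=O)[C@@H]2C[C@@H](C(C)C)c3ncncc32)[c:9]c1N(C[CH:8]=[CH2:3])C(=O)Nc1cc(Cl)cc(Cl)c1>>COc1ncc(C(=O)[C@@H]2C[C@@H](C(C)C)c3ncncc32)[c:9]2c1N(C(=O)Nc1cc(Cl)cc(Cl)c1)C[CH:8][CH2:3]2`. What sits around the reacting atoms? C9 is a ring carbon of the pyridine with an open valence. One of its ring neighbours carries the ketone carbonyl; the other carries the nitrogen that holds both the allyl group and the urea carbonyl. C8 is the inner alkene carbon of that allyl group, joined to the methylene on nitrogen, and C3 is the terminal methylene. What happens here is a closure of a six-membered ring by an aryl radical at an allyl group. What has to change? C3-C9 forms and C3-C8 turns into a single bond; as drawn, nothing breaks. In the product the open valence stands on C8.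

The drawing leaves the geometry open. How close do C3 and C9 have to come at the saddle point? And what does C3-C8 look like there, set beside the two drawn structures? The optimised saddle point shows a C3-C9 length of 2.30 Å at the saddle, with C3-C8 measuring 1.35 Å in the transition state. Beside these stand C3-C8 at 1.33 Å at the reactant end of the path and C3-C8 at 1.49 Å at the end of the path. The closed ring has C3-C9 at 1.51 Å in the path's last minimum.

How high is that transition state, then? For the energies, gas-phase electronic energy is meant, counted from the minimum on the reactant side. A neural network potential named OrbMol v2 supplied structures and energies. The calculation yields a barrier that comes to 3.7 kcal/mol. And where does the step finish in energy? It closes with a reaction energy of -33.0 kcal/mol between the minima at either end. The path began from one initial conformer. The potential approximates ωB97M-V with def2-TZVPD.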